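Question: how high is the barrier of the step drawn below, and what does that word stand for when one saddle point can be quoted as several numbers?

In the reaction `C[S@@:3](=[O:7])[C:6](C)(CCC(=O)C(F)(F)F)[CH3:5]>>C[S:3][OH:7].C[C:6](CCC(=O)C(F)(F)F)=[CH2:5]`, S3 carries a methyl group, is double-bonded to O7 and is joined to C6. C6 bears no hydrogen: beside S3 it holds a methyl group, the methyl carbon C5 with H5, and a chain of two methylene groups that ends at a ketone carbonyl bearing a trifluoromethyl group. As drawn, H5-O7 forms, H5-C5 breaks and C6-S3 breaks, S3-O7 drops to a single bond, and C5-C6 rises to a double bond. The products are `CSO` and `C=C(C)CCC(=O)C(F)(F)F`, and the chain with its ketone stays as drawn. The step drawn here, read from left to right, is a sulfoxide syn elimination.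

Three things are open. How high does the saddle point stand? Does that height change when one kind of energy takes the place of another? And from which point on the path is it counted?

Start with the convention: energies are given in electronic energy at ωB97M-V/def2-TZVP//B3LYP-D3(BJ)/def2-SVP in the gas phase and a barrier is counted from the reactant at its lowest located minimum, unless something else is named. The calculation gives a barrier of 34.6 kcal/mol above the reactant at its lowest located minimum, in electronic energy at ωB97M-V/def2-TZVP//B3LYP-D3(BJ)/def2-SVP in the gas phase. This bare electronic energy opens the series, and the further kinds of energy come one term at a time.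

With the zero-point energy included, the saddle point stands at a barrier of 31.0 kcal/mol above the reactant at its lowest located minimum, in electronic energy with zero-point energy at ωB97M-V/def2-TZVP//B3LYP-D3(BJ)/def2-SVP in the gas phase. Seen as a shift, the barrier, counted from the reactant at its lowest located minimum, falls by 3.6 kcal/mol when electronic energy with zero-point energy takes the place of electronic energy at B3LYP-D3(BJ)/def2-SVP in the gas phase. The enthalpy comes next, with a barrier of 30.8 kcal/mol above the reactant at its lowest located minimum, in enthalpy at ωB97M-V/def2-TZVP//B3LYP-D3(BJ)/def2-SVP in the gas phase.

The free energy of activation is the difference in free energy between the saddle point and the starting minimum, the quantity that enters the rate constant of a step. Here the harmonic treatment yields a barrier of 30.8 kcal/mol above the reactant at its lowest located minimum, in free energy (harmonic, 1 atm) at ωB97M-V/def2-TZVP//B3LYP-D3(BJ)/def2-SVP in the gas phase. Seen as a shift, the barrier, counted from the reactant at its lowest located minimum, falls by 3.8 kcal/mol when free energy (harmonic, 1 atm) takes the place of electronic energy at B3LYP-D3(BJ)/def2-SVP in the gas phase. Treating the low modes after Grimme leads to a barrier of 30.9 kcal/mol above the reactant at its lowest located minimum, in free energy (low modes after Grimme, 1 atm) at ωB97M-V/def2-TZVP//B3LYP-D3(BJ)/def2-SVP in the gas phase.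

The standard state is the last term in the series. The harmonic treatment then comes to a barrier of 30.8 kcal/mol above the reactant at its lowest located minimum, in free energy (harmonic, 1 M) at ωB97M-V/def2-TZVP//B3LYP-D3(BJ)/def2-SVP in the gas phase. The treatment after Grimme comes to a barrier of 30.9 kcal/mol above the reactant at its lowest located minimum, in free energy (low modes after Grimme, 1 M) at ωB97M-V/def2-TZVP//B3LYP-D3(BJ)/def2-SVP in the gas phase.

From where is all this counted? Each figure so far starts at the reactant at its lowest located minimum. The minimum at the reactant end of the path is a starting point of its own, and from there the computed height is a barrier of 34.6 kcal/mol above the minimum at the reactant end of the path, in electronic energy at ωB97M-V/def2-TZVP//B3LYP-D3(BJ)/def2-SVP in the gas phase.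

Where does the step lead? The step ends with an 11.4 kcal/mol reaction energy between the minima at the two ends of the path, in electronic energy at ωB97M-V/def2-TZVP//B3LYP-D3(BJ)/def2-SVP in the gas phase. It also shows a 2.6 kcal/mol reaction energy between the minima at the two ends of the path, in electronic energy at B3LYP-D3(BJ)/def2-SVP in the gas phase.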